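Notes to self on the ring contraction `C[C:1]1=[C:6](N)C[C:3](=O)[O:2]1>>C[C:1](=[O:2])[C@:6]1(N)C[C:3]1=O`. Start from the drawing of `C[C:1]1=[C:6](N)C[C:3](=O)[O:2]1`. The reactant is a five-membered ring. C1 carries a methyl group and is double-bonded to C6. C6 carries the amino group and is joined to a methylene carbon, which in turn is joined to C3. C3 is a carbonyl carbon and is also bonded to the ring oxygen O2, and O2 closes the ring back to C1. In the product `C[C:1](=[O:2])[C@:6]1(N)C[C:3]1=O` there is a three-membered ring made of C6, the methylene carbon and C3, with the carbonyl oxygen still on C3, and an acetyl group hanging from C6 next to the amino group.

Four bonds change. C3-C6 forms. C3-O2 breaks. C1-O2 rises to a double bond. C1-C6 drops to a single bond. The reacting atoms C1, O2, C3 and C6 make a ring of four atoms at the transition state, and nothing leaves the molecule.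

What would one expect from the structures alone? The forecaster mistakenly reasoned that the amino group makes C6 a nucleophilic carbon that could attack the carbonyl carbon C3 from inside the ring (an enamine's amino group in fact makes the far carbon, here C1, nucleophilic). It reasoned that this attack should set the order, so that C3-C6 would change before C3-O2. The forecaster pictured an addition followed by expulsion of the ring oxygen, so the path was expected to run in two stages through its single saddle. The forecaster judged the product to be much less stable than the reactant, and it expected a late transition state for that reason. The forecaster argued that charge separation with nothing around to stabilise it should make the barrier high.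

Now along the path. Two conventions before any number: energies are given in electronic energy at B3LYP-D3(BJ)/def2-SVP in the gas phase, unless something else is named, and a barrier is counted from the minimum at the reactant end of the path; and the bond orders are of Wiberg's kind, in the IAO basis.

The thing to watch in the opening part of the stretch is the pair of distances from C3, one to O2 and one to C6. The calculation gives that at 26% of the stretch of the path in which the bonds change the electronic energy at B3LYP-D3(BJ)/def2-SVP in the gas phase is 25.4 kcal/mol above the minimum at the reactant end of the path, with C3-C6 at 2.18 Å (bond order 0.03), C3-O2 at 1.44 Å (0.88).

Next, look at the same two contacts at the top of the profile. Where does the top lie? The calculation gives that the transition state comes at 77% of the stretch of the path in which the bonds change. There, at 77% of the stretch of the path in which the bonds change the electronic energy at B3LYP-D3(BJ)/def2-SVP in the gas phase is 55.3 kcal/mol above the minimum at the reactant end of the path, with C3-C6 at 1.91 Å (bond order 0.40), C3-O2 at 2.26 Å (0.18).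

How high is the climb? The calculation gives a 55.3 kcal/mol barrier in electronic energy above the minimum at the reactant end of the path at B3LYP-D3(BJ)/def2-SVP in the gas phase. Beside it, on the same geometries, stands a 56.1 kcal/mol barrier in electronic energy above the minimum at the reactant end of the path at ωB97M-V/def2-TZVP//B3LYP-D3(BJ)/def2-SVP in the gas phase. On the height: the blind forecast of 45.0 kcal/mol for the barrier in electronic energy above the minimum at the reactant end of the path at B3LYP-D3(BJ)/def2-SVP in the gas phase came out 10.3 kcal/mol too low.

Do the two bonds at C3 change as a pair or one by one? The calculation gives that C3-O2 is half changed at 51% of the stretch of the path in which the bonds change, and that C3-C6 is half changed at 79% of that stretch. On the sequence: the blind forecast that C3-C6 would change before C3-O2 along the path does not hold: along the path C3-O2 changes before C3-C6. On the course of the path: the forecast that the path would run in two stages does not hold: the path runs in one stage. On where the saddle sits: the forecast that the transition state would be late holds: judged by how far the bond changes have come, the transition state is late.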